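The step is drawn as `C[C:7](=O)[N:8](C)/[C:1](C)=[N:6]/CC#N>>C[C:7](=O)[N:6](CC#N)/[C:1](C)=[N:8]/C`. On the left, C7 is the carbonyl carbon of an acetyl group, and it carries a methyl group and its oxygen besides the bond to N8. N8 is a tertiary nitrogen: it holds that acetyl group, a methyl group and C1. C1 in turn bears a methyl group of its own and is double-bonded to N6, and N6 carries the cyanomethyl group, whose methylene end links it to the cyano group. Read as a whole, the reactant is an amidine, with C1 as its carbon and N6 and N8 as its two nitrogens, and the acetyl group stands on the nitrogen that also carries the methyl group.

On the right, the same four atoms reappear with their bonds rearranged. The acetyl group now stands on N6, beside the cyanomethyl group, and N8 keeps its methyl group and has a double bond to C1. Every other group stays on the atom that held it on the left: the methyl group on N8, the methyl group on C1, the cyanomethyl group on N6. Both structures are neutral, with no formal charge on any atom, and the atoms on the two sides are the same, so the step is an isomerisation. The acetyl group crosses from one amidine nitrogen to the other, and C1 lies between those two nitrogens on both sides of the arrow. Two bonds must change at C7: C7-N6 forms and C7-N8 breaks. The two bonds from C1 to nitrogen exchange roles: N8-C1 rises to a double bond and C1-N6 drops to a single bond. The cyano group stands outside these changes, separated from N6 by the methylene carbon.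

How high is the saddle point between these two structures? Each number in a solvent rests on single points at the gas-phase geometries, in electronic energy at B3LYP-D3(BJ)/def2-SVP, and is set against the gas phase; the barrier is counted from the minimum at the reactant end of the path; up to 0.5 kcal/mol counts as about the same. In the calculation the transfer of the acetyl group has a barrier of 29.2 kcal/mol in the gas phase. In the conductor-like model acetonitrile lowers the barrier by 2.5 kcal/mol and toluene lowers it by 1.4 kcal/mol. In SMD acetonitrile lowers the barrier by 2.4 kcal/mol and toluene lowers it by 1.5 kcal/mol. For each solvent the two continuum models, the conductor-like one and SMD, give barriers within 0.5 kcal/mol of each other. The charges are IAO charges. The labelled atoms are the acetyl carbon C7, the amidine carbon C1 and the two nitrogens N6 and N8: C7-N6 forms, C7-N8 breaks, N8-C1 rises to a double bond and C1-N6 drops to a single bond. At the transition state the labelled atoms bear about as much charge, signs aside, as at the reactant end of the path. In every 100 steps computed alike whose labelled atoms bear about as much charge, signs aside, at the transition state, acetonitrile in the conductor-like model lowers the barrier in 51, raises it in 16 and leaves it about the same in 33: this step belongs to the 51 with the lower barrier; in SMD acetonitrile lowers this step's barrier.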